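`NC(O)[N:3]=[C:1]=O.[CH4:7]`

One change only. The group on C7 is hydrogen in one member and methyl in the other. I write both reactions down: `NC(O)[N:3]=[C:1]=O.[CH4:7]>>NC(O)[NH:3][C:1](=O)[CH3:7]` and `NC(O)[N:3]=[C:1]=O.C[CH3:7]>>C[CH2:7][C:1](=O)[NH:3]C(N)O`. The isocyanate partner `NC(O)N=C=O` is identical in both. The hydrocarbon is `C` or `CC`.

Where does the change sit? Directly on a reacting atom. C7 gives up H7 and takes on C1. I list the events. C7-H7 breaks. C7-C1 forms. N3-H7 forms. The four atoms C7, H7, N3 and C1 make a ring of four at the saddle point. The product is one molecule, an amide.

What is open? How high is the barrier for each member? What charge does C7 carry at the saddle point with the added methyl group on it? Does the partner atom C1 feel the change? Where does the energy of the product side lie?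

I need an energy now, and I fix the convention: the level is B3LYP-D3/TZVP in the gas phase and the energies are given in electronic energy, unless something else is named; a barrier is counted from the separate reactants, each as the data set optimised it on its own. The energies are the RGD1 data set's own, at B3LYP-D3/TZVP; the set assigned each saddle point to its reaction with a trained classifier and reports no path followed from any of them at a DFT level; bond orders and charges are ours, at B3LYP-D3(BJ)/def2-SVP on the data set's geometries.

The barrier comes next, and the calculation gives a clear statement: from the hydrogen member to the methyl member the barrier in electronic energy at B3LYP-D3/TZVP in the gas phase (above the separate reactants, each as the data set optimised it on its own) goes down by 1.8 kcal/mol, from 71.8 kcal/mol to 70.0 kcal/mol.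

Now the two saddle points, side by side. One note on the terms I use: the bond orders are of Wiberg's kind, in the IAO basis and the charges are IAO charges, at B3LYP-D3(BJ)/def2-SVP on the data set's geometries.

The methyl group stands on C7. The bond I ask about next is C7-H7, set against its counterpart N3-H7. How do the two compare in each member? The calculation finds that at the transition state of the hydrogen member, N3-H7 is less advanced than C7-H7. It also finds that at the transition state of the methyl member, N3-H7 is less advanced than C7-H7. On C7-C1 I have nothing to weigh against these two, and I leave it there.

Where does each saddle point stand between its two sides? By the calculation, the transition state is central in both members.

Now the charges. C7 is the substituted atom, and I look at it directly. The calculation says that the charge on C7 at the transition state of the hydrogen member, -0.61 e, is more negative than that at the transition state of the methyl member, -0.42 e. Its new bonding partner is C1. There the charge on C1 at the transition state of the methyl member, 0.46 e, is more negative than that at the transition state of the hydrogen member, 0.49 e.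

What of the remaining reacting atoms and of the evenness of the bond changes? According to the calculation, the two members are about the same in the mean share of their change in bond order that the three forming and breaking bonds have made, the charge on H7, the charge on N3 and the synchronicity, all at the transition state.

One question remains, the product side. The calculation finds that the reaction energy in electronic energy at B3LYP-D3/TZVP in the gas phase (between the molecules of the two sides, each as the data set optimised it on its own) for the methyl member, -15.9 kcal/mol, is lower than that for the hydrogen member, -13.3 kcal/mol.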